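The reaction as drawn is `C[C:3]1=[C:11](C#N)[C@@:6]2(Cl)[CH:10]=[CH:7][C@@H:2]1[CH2:1][CH2:5]2>>C[c:3]1[cH:2][cH:7][cH:10][c:6](Cl)[c:11]1C#N.[CH2:1]=[CH2:5]`. The step drawn here, read from left to right, is a retro-Diels-Alder loss of an alkene from a bicyclooctadiene to an arene. The bonds to be broken are C6-C5 and C2-C1, and no bond has to be made between atoms that are apart in the reactant. The reactant `C[C:3]1=[C:11](C#N)[C@@:6]2(Cl)[CH:10]=[CH:7][C@@H:2]1[CH2:1][CH2:5]2` is a bicyclic molecule with two bridgehead carbons, C6 and C2, joined by three bridges. C11 and C3 make up one bridge with a drawn double bond, C10 and C7 make up another, and the methylene carbons C5 and C1 make up a saturated one. C6 carries a chlorine atom and C2 a hydrogen atom. C11 bears the cyano group and C3 a methyl group, while C10 and C7 each bear a hydrogen atom. Cutting C6-C5 and C2-C1 releases the methylene pair as `[CH2:1]=[CH2:5]`, in which C1-C5 rises to a double bond. The six carbons C6, C11, C3, C2, C7 and C10 make up the benzene ring of `C[c:3]1[cH:2][cH:7][cH:10][c:6](Cl)[c:11]1C#N`, where C11, with its cyano group, lies between C6, with its chlorine atom, and C3, with its methyl group. All barriers rest on electronic energies from B3LYP-D3(BJ)/def2-SVP; a barrier is counted from the reactant at its lowest located minimum; nothing was optimised in a solvent model: the gas-phase geometries are kept, and the energy in such a model is computed on them as they are. In the gas phase this step's barrier is 30.8 kcal/mol; in a conductor-like polarizable continuum model of acetonitrile it is 31.3 kcal/mol, and the shift is +0.5 kcal/mol. Among the steps counted for the class, 158 in all, a median shift of -0.7 kcal/mol is found, and a span of -1.2 kcal/mol to -0.1 kcal/mol for eight of ten; this step, itself counted, lies above that span. When a further step of the class is taken up, its barrier in the gas phase less 0.7 kcal/mol stands for the one in the conductor-like model of acetonitrile; the margin on that is 0.6 kcal/mol (so far does the span reach from its median); what the margin covers is the shift's spread among the counted steps, not a model's error; with 0.6 kcal/mol of margin on 0.7 kcal/mol, eight cases of ten share the sign of the shift, while its size runs from -1.2 kcal/mol to -0.1 kcal/mol. With this step's own numbers the rule reads 30.8 kcal/mol less 0.7 kcal/mol, or 30.1 kcal/mol; the calculation in the conductor-like model of acetonitrile gives 31.3 kcal/mol; the two lie 1.2 kcal/mol apart, outside the margin; had nothing been taken off, only 0.5 kcal/mol would lie between the two: this step is served better without the rule.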